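In `O=C[C:8]1=[CH:7][CH:3]=[CH:9][C@H:2]1[SiH3:5]>>O=C[C@:8]1([SiH3:5])[CH:7]=[CH:3][CH:9]=[CH:2]1`, the left-hand ring carries the silyl group Si5 on C2, a carbon that also bears a hydrogen, and the formyl group on C8, the ring carbon bonded directly to C2. The ring has five carbons, C2, C8, C7, C3 and C9, and as drawn its double bonds are C8-C7 and C3-C9, so C2 is the one ring atom outside them. On the right-hand side the silyl group stands on C8, and C2 bears its hydrogen within a double bond. The formyl group stays on C8 on both sides, so both groups share that carbon on the right. Reading the two sides against each other, the Si5-C8 bond forms and the Si5-C2 bond breaks. C2-C9 rises to a double bond and C7-C3 rises to a double bond. C8-C7 drops to a single bond and C3-C9 drops to a single bond. As drawn, from left to right, this step is a [1,5]-sigmatropic shift of a silyl group around a cyclopentadiene ring.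

The saddle point of this step and the minima on both sides were optimised at B3LYP-D3(BJ)/def2-SVP, and each further level named below is a single point on those structures. How high is the barrier for carrying silicon from C2 to C8? How far does that number differ from one level to the next? What energy separates the two sides?

Barriers are counted from the reactant at its lowest located minimum; unless something else is named they are given in electronic energy, in the gas phase, at B3LYP-D3(BJ)/def2-SVP. The calculation gives the step a 17.4 kcal/mol barrier in electronic energy above the reactant at its lowest located minimum at B3LYP-D3(BJ)/def2-SVP in the gas phase. Single points on the same structures open with a 14.5 kcal/mol barrier in electronic energy above the reactant at its lowest located minimum at M06-2X/6-311+G(d,p)//B3LYP-D3(BJ)/def2-SVP in the gas phase. Next stands a 14.4 kcal/mol barrier in electronic energy above the reactant at its lowest located minimum at PBE0-D3(BJ)/def2-TZVP//B3LYP-D3(BJ)/def2-SVP in the gas phase. Then comes a 14.7 kcal/mol barrier in electronic energy above the reactant at its lowest located minimum at ωB97M-V/def2-TZVP//B3LYP-D3(BJ)/def2-SVP in the gas phase. The last of the four single points yields a 16.3 kcal/mol barrier in electronic energy above the reactant at its lowest located minimum at ωB97X-D/def2-TZVP//B3LYP-D3(BJ)/def2-SVP in the gas phase.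

Now the reaction energies, taken in the same order. The step carries an 8.4 kcal/mol reaction energy in electronic energy between the separate, relaxed molecules of the two sides at B3LYP-D3(BJ)/def2-SVP in the gas phase. The single points start with a 6.2 kcal/mol reaction energy in electronic energy between the separate, relaxed molecules of the two sides at M06-2X/6-311+G(d,p)//B3LYP-D3(BJ)/def2-SVP in the gas phase. Next stands a 7.6 kcal/mol reaction energy in electronic energy between the separate, relaxed molecules of the two sides at PBE0-D3(BJ)/def2-TZVP//B3LYP-D3(BJ)/def2-SVP in the gas phase. Then comes a 6.0 kcal/mol reaction energy in electronic energy between the separate, relaxed molecules of the two sides at ωB97M-V/def2-TZVP//B3LYP-D3(BJ)/def2-SVP in the gas phase. The series closes with a 7.1 kcal/mol reaction energy in electronic energy between the separate, relaxed molecules of the two sides at ωB97X-D/def2-TZVP//B3LYP-D3(BJ)/def2-SVP in the gas phase.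

The barriers can also be written as differences from the level of the geometry, again in the same order. For the opening single point, set against B3LYP-D3(BJ)/def2-SVP, M06-2X/6-311+G(d,p)//B3LYP-D3(BJ)/def2-SVP lowers the barrier, counted from the reactant at its lowest located minimum, by 2.9 kcal/mol, both in electronic energy in the gas phase. For the second, set against B3LYP-D3(BJ)/def2-SVP, PBE0-D3(BJ)/def2-TZVP//B3LYP-D3(BJ)/def2-SVP lowers the barrier, counted from the reactant at its lowest located minimum, by 2.9 kcal/mol, both in electronic energy in the gas phase. For the third, set against B3LYP-D3(BJ)/def2-SVP, ωB97M-V/def2-TZVP//B3LYP-D3(BJ)/def2-SVP lowers the barrier, counted from the reactant at its lowest located minimum, by 2.7 kcal/mol, both in electronic energy in the gas phase. For the fourth, set against B3LYP-D3(BJ)/def2-SVP, ωB97X-D/def2-TZVP//B3LYP-D3(BJ)/def2-SVP lowers the barrier, counted from the reactant at its lowest located minimum, by 1.1 kcal/mol, both in electronic energy in the gas phase.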